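`O=[C:9]=[C:4](F)F.CO[C:6]#[CH:3]>>CO[C:6]1=[CH:3][C:4](F)(F)[C:9]1=O`

`O=[C:9]=[C:4](F)F.Cl[C:6]#[CH:3]>>O=[C:9]1[C:4](F)(F)[CH:3]=[C:6]1Cl`

The two reactions shown share their class: either one, taken from left to right as drawn, is a [2+2] cycloaddition of a ketene with an alkyne to a cyclobutenone.

Same in the methoxy member and the chloro member: the left-hand side holds the ketene `O=[C:9]=[C:4](F)F`, with its two fluorines on C4, beside a terminal alkyne, where C3 carries the hydrogen and C6 the varied group. The right-hand side of each is one molecule, a cyclobutenone whose four-membered ring runs C3, C4, C9, C6. New on the right in both: C4-C3 and C9-C6. No bond is gone: C4-C9 drops to a single bond, and C6-C3, triple on the left, is a double bond on the right. The one group changed sits on C6: a methoxy group, attached through its oxygen, in the methoxy member, and a chloro group in the chloro member. On both sides of both reactions that group stands directly on C6, an atom whose bonds change; on the right, C6 is a ring atom.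

Reaction energies are ranked with their signs, the more negative being the lower, and not ranked at 1.0 kcal/mol or less apart; the reaction energies compared come from the single level B3LYP-D3(BJ)/def2-SVP, for the gas phase; either member's reaction energy is a difference between the separate, relaxed molecules of the two sides: right-hand side less left-hand side; neither kind of energy has structures of its own: structures and harmonic frequencies are those of B3LYP-D3(BJ)/def2-SVP; the conditions behind a free energy are an ideal gas at 1 atm for each molecule, and 298.15 K; two molecules end as one in both reactions: translation and rotation are given up for vibration, a loss of entropy that the free energy counts and the electronic energy does not.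

Taken in electronic energy, the reaction energy is -84.2 kcal/mol in the methoxy member's case and -77.6 kcal/mol in the chloro member's: the methoxy member is lower in reaction energy by 6.6 kcal/mol.

The methoxy member's reaction energy in free energy amounts to -67.8 kcal/mol, the chloro member's to -62.2 kcal/mol, so that the methoxy member lies 5.6 kcal/mol lower.

Run the chloro member's reaction forwards and the methoxy member's backwards, on paper: the energy of that exchange is the chloro member's reaction energy less the methoxy member's.

The step from electronic energy to free energy changes the reaction energy of the methoxy member by +16.4 kcal/mol and that of the chloro member by +15.4 kcal/mol; that takes the difference from +6.6 kcal/mol to +5.6 kcal/mol: a change of 1.0 kcal/mol.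

In this class, where 83 pairs of 74 reactions are counted, a pair's difference changes by a median of 0.7 kcal/mol, against 15.9 kcal/mol for a reaction energy alone, both as sizes; in eight pairs out of ten the change is 1.4 kcal/mol or less; a lower member can be named in electronic energy in 77 pairs: in free energy the same member is lower in 70, the other in none, and the call is too close in 7; the pairs counted for the class include this pair.

Given a further pair from this class, the difference in electronic energy is kept as the estimate in free energy, with 1.4 kcal/mol either way covering eight cases out of ten; in 70 of the 77 ranked pairs the lower member stays the same; one reaction energy alone shifts by 15.9 kcal/mol in the median, at least double the 0.7 kcal/mol of a difference; agreement between the two settings is counted; the accuracy of the harmonic treatment is a separate matter.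

This pair's own difference changes by 1.0 kcal/mol between the two settings, within the rule's 1.4 kcal/mol; in electronic energy as in free energy, the lower reaction energy belongs to the methoxy member.

How often such an estimate holds was counted on some computed cases of the class; for further cases it may hold less often.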